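Let us put the reaction on the board, `C[C:7]#[N+:9][CH2-:4].C[C:1]#[C:5]C1OCCO1>>C[C:7]1=[N:9][CH2:4][C:5](C2OCCO2)=[C:1]1C`, and name what it asks of us: two bonds form, C7-C1 and C4-C5, and none breaks. C1-C5, drawn triple in `C[C:1]#[C:5]C1OCCO1`, and C7-N9, drawn triple in its partner, are both drawn double in the product. That product, `C[C:7]1=[N:9][CH2:4][C:5](C2OCCO2)=[C:1]1C`, carries a new ring of five atoms, one of them nitrogen. Its atoms are C7, N9 and C4 from `[CH2-][N+]#CC`, with C1 and C5 from the triple bond.

What we have drawn is the member with the 1,3-dioxolan-2-yl group on C5. Now we rub out that one group and write pentafluorophenyl in its place, giving `C[C:1]#[C:5]c1c(F)c(F)c(F)c(F)c1F`. The methyl group on C1 stays, and the partner `[CH2-:4][N+:9]#[C:7]C` stays. The group we changed sits directly on C5, an atom that takes on the new bond C4-C5. C1, at the other end of the triple bond, takes on C7-C1.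

What does this one exchange do to the barrier? Which of the new bonds shows it at the transition state, and what happens to the charges on the reacting atoms?

A word on our bookkeeping: unless something else is named, barriers are counted from the complex of the two partners and given in electronic energy, in the gas phase, at ωB97M-V/def2-TZVP//B3LYP-D3(BJ)/def2-SVP. In the calculation, from the pentafluorophenyl member to the 1,3-dioxolan-2-yl member the barrier in electronic energy above the complex of the two partners at ωB97M-V/def2-TZVP//B3LYP-D3(BJ)/def2-SVP in the gas phase goes up by 2.2 kcal/mol, from 11.0 kcal/mol to 13.2 kcal/mol.

Now we turn to the two saddle points, and here by bond order is meant the Wiberg bond order in the IAO basis, by charge the IAO charge, at B3LYP-D3(BJ)/def2-SVP. We begin at the atom that carries the group, with C4-C5: C4-C5 at the transition state of the pentafluorophenyl member, 2.64 Å, is longer than that bond at the transition state of the 1,3-dioxolan-2-yl member, 2.49 Å. Then we go to the other end of the triple bond, to C7-C1: C7-C1 at the transition state of the 1,3-dioxolan-2-yl member, 2.48 Å, is longer than that bond at the transition state of the pentafluorophenyl member, 2.34 Å.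

How do the two new bonds stand within each member? For the pair, C4-C5 at the transition state of the pentafluorophenyl member, 2.64 Å, is longer than C7-C1, 2.34 Å, and C7-C1 at the transition state of the 1,3-dioxolan-2-yl member, 2.48 Å, and C4-C5, 2.49 Å, are about the same. In terms of progress, C4-C5 and C7-C1 are about equally far along at the transition state of the 1,3-dioxolan-2-yl member. Across the pair, the transition state is early in both members.

Next come the charges, starting with the atom that bears the group: the charge on C5 at the transition state of the pentafluorophenyl member, -0.11 e, is more positive than that at the transition state of the 1,3-dioxolan-2-yl member, -0.15 e. At its neighbour in the triple bond, the charge on C1 at the transition state of the 1,3-dioxolan-2-yl member, -0.04 e, is more negative than that at the transition state of the pentafluorophenyl member, -0.01 e. Moving over to the two ends of the other reactant, the charge on C7 at the transition state of the pentafluorophenyl member, 0.06 e, is more positive than that at the transition state of the 1,3-dioxolan-2-yl member, 0.03 e, while the charge on C4 at the transition state of the pentafluorophenyl member, -0.24 e, and that at the transition state of the 1,3-dioxolan-2-yl member, -0.24 e, are about the same.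

Where does the step end? Here the reaction energy in electronic energy between the minima at the two ends of the path at ωB97M-V/def2-TZVP//B3LYP-D3(BJ)/def2-SVP in the gas phase for the pentafluorophenyl member, -92.6 kcal/mol, and that for the 1,3-dioxolan-2-yl member, -92.0 kcal/mol, are about the same.

And the C4-C5 distance at the transition state, does it go with the barrier?

In this pair the lower barrier in electronic energy above the complex of the two partners at ωB97M-V/def2-TZVP//B3LYP-D3(BJ)/def2-SVP in the gas phase goes with the longer C4-C5 distance at the transition state.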